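`C[Si](C)(C)[N:1]=[N+:7]=[N-:3].C[C:2](C#N)=[CH2:9]>>C[Si](C)(C)[N:1]1[N:7]=[N:3][C@@:2](C)(C#N)[CH2:9]1`

`C[Si](C)(C)[N:1]=[N+:7]=[N-:3].C[C:2](C)=[CH2:9]>>C[Si](C)(C)[N:1]1[N:7]=[N:3][C:2](C)(C)[CH2:9]1`

The two reactions drawn here belong to one class: read from left to right, each is a 1,3-dipolar cycloaddition of an azide to an alkene.

The two structures differ at one position: the group on C2 is a cyano group in the cyano member and a methyl group in the methyl member. The rest of the drawings is shared. The azide in both is trimethylsilyl azide, an unbranched chain of three nitrogens: N1 carries the silicon, N7 is the central atom with a formal positive charge, and N3 is the terminal atom with a formal negative charge. The alkene has a methylene end, C9, and a substituted end, C2, which bears a methyl group beside the varied group. In both reactions two bonds form, N1-C9 and N3-C2. The alkene bond C9-C2 drops to a single bond, as does N1-N7, and no bond in either drawing breaks outright. The varied group stands on an atom that gains a bond: C2 is one end of N3-C2. Each product is a five-membered ring of N1, N7, N3, C2 and C9, with a double bond drawn between N7 and N3 and the trimethylsilyl group on N1. In the cyano member's product, C2 carries a methyl and a cyano group and is drawn as a stereocentre; in the methyl member's product, it carries two methyl groups.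

Every barrier below is an electronic energy in the gas phase; each structure is the one optimised at B3LYP-D3(BJ)/def2-SVP, whatever the level of its energy; gaps of 1.0 kcal/mol or less are left uncalled; the two barriers have one kind of zero: the separated molecules.

The cyano member comes to a barrier of 24.2 kcal/mol at M06-2X/def2-TZVP, the methyl member to one of 27.3 kcal/mol; between the two lies a gap of 3.1 kcal/mol, the cyano member being the lower.

At ωB97M-V/def2-TZVP one finds a barrier of 21.9 kcal/mol for the cyano member and of 24.8 kcal/mol for the methyl member: the two lie 2.9 kcal/mol apart, and the cyano member has the lower barrier.

The barriers move by -2.3 kcal/mol for the cyano member and by -2.5 kcal/mol for the methyl member between M06-2X/def2-TZVP and ωB97M-V/def2-TZVP; the methyl member's barrier less the cyano member's makes a gap of +3.1 kcal/mol before the change and of +2.9 kcal/mol after, a move of 0.2 kcal/mol.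

Over 490 counted pairs, made of 505 reactions of this class, by size, the median move is 2.3 kcal/mol for a barrier and 0.2 kcal/mol for a gap, and eight gaps of ten move by 0.4 kcal/mol or less; counted over the 271 pairs whose gap is called at M06-2X/def2-TZVP: the same order at ωB97M-V/def2-TZVP in 256, the other order in none, too close to call in 15; the count holds this pair too.

With a further pair of the class in view, the gap at M06-2X/def2-TZVP stands for the gap at ωB97M-V/def2-TZVP, give or take 0.4 kcal/mol in eight cases of ten; a single barrier is another matter: its median move, 2.3 kcal/mol, is at least twice the gap's, 0.2 kcal/mol; none of these numbers says how accurate either level is.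

This pair's own move of the gap, 0.2 kcal/mol, lies within the 0.4 kcal/mol of eight in ten; the cyano member has the lower barrier at M06-2X/def2-TZVP and at ωB97M-V/def2-TZVP alike: the order holds.

How often such an estimate holds was counted on some computed cases of the class; for further cases it may hold less often.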